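Note to self, read the groups at the reacting atoms straight off the drawing: `O=[C:5]=[C:8](Cl)Cl.FC(F)(F)[C:6]#[CH:3]>>O=[C:5]1[C:8](Cl)(Cl)[CH:3]=[C:6]1C(F)(F)F`. The step drawn here, read from left to right, is a [2+2] cycloaddition of a ketene with an alkyne to a cyclobutenone.

The left side has two molecules. `O=[C:5]=[C:8](Cl)Cl` is the ketene: C5 is its carbonyl carbon, and C8 is the terminal carbon, carrying two chlorine atoms, with a double bond joining C5 and C8. `FC(F)(F)[C:6]#[CH:3]` is a terminal alkyne: C3 carries the hydrogen, C6 carries the trifluoromethyl group, and a triple bond joins them. The right side has one molecule, `O=[C:5]1[C:8](Cl)(Cl)[CH:3]=[C:6]1C(F)(F)F`, the cyclobutenone, whose ring has four atoms, all of them carbon. Two new bonds are drawn in it: C8-C3 forms between the carbon with the two chlorine atoms and the carbon with the hydrogen, and C5-C6 forms between the carbonyl carbon and the carbon with the trifluoromethyl group. Nothing is drawn as cut off entirely. C8-C5 drops to a single bond, and C6-C3 is drawn as a double bond on the product side. The carbon bearing the trifluoromethyl group is bonded to the carbonyl carbon on the product side, so that group stands next to the carbonyl, and the two chlorine atoms stand on the saturated ring carbon.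

Throughout this class two molecules become one; geometries, harmonic frequencies and energies are all computed at B3LYP-D3(BJ)/def2-SVP in the gas phase; both reaction energies are taken between the separate, relaxed molecules of the two sides, the reactant side's energy being taken off the product side's. This step has an electronic reaction energy of -58.2 kcal/mol; with zero-point energy it stands at -54.8 kcal/mol: a correction of +3.4 kcal/mol. Zero-point energy is what vibrations hold even at absolute zero; two molecules end as one, so free motion has turned into further vibrations, and the product side holds more zero-point energy. Taking every class together, over 22,029 computed steps in which two molecules become one, none larger than 28 non-hydrogen atoms, +4.5 kcal/mol is the median correction, and from +3.4 kcal/mol to +5.6 kcal/mol lie four in five; for a similar step of a class not counted here: add 4.5 kcal/mol to its electronic reaction energy; margin 1.1 kcal/mol. That count is mostly of cycloadditions, though, and a whole class of any kind can lie outside its margin. In this class by itself 76 steps are counted: a median correction of +4.0 kcal/mol, with four in five from +3.5 kcal/mol to +5.2 kcal/mol; the step told here stands under that range. On a further step of the class the estimate of the reaction energy with zero-point energy is its electronic reaction energy plus 4.0 kcal/mol, give or take 1.2 kcal/mol, as far as that range reaches from the median; what the margin covers is the correction's spread, not the error of a reaction energy. Worked on this step, the rule by the count of molecules gives -53.7 kcal/mol; computed: -54.8 kcal/mol; 1.1 kcal/mol apart, inside the count's margin of 1.1 kcal/mol. The class's rule, worked likewise: -58.2 kcal/mol plus 4.0 kcal/mol gives -54.2 kcal/mol, 0.6 kcal/mol from the computed -54.8 kcal/mol, inside the class's margin of 1.2 kcal/mol; here the class's rule comes nearer; since the class's margin is the longer side of the class's range, a step beyond the end nearer the median can still lie inside that margin.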